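Student: What happens when this azide meets this boron-bearing alkyne, and how high is the barrier?

Tutor: Begin with the drawing, `C[N:7]=[N+:2]=[N-:5].COB(OC)[C:4]#[CH:9]>>COB(OC)[c:4]1[n:5][n:2][n:7](C)[cH:9]1`. The azide carries a methyl group on N7, and its nitrogen chain runs from N7 through N2, which has the formal positive charge, to N5, which has the formal negative charge. The alkyne has its triple bond between C4 and C9: C4 carries a boron atom with two methoxy groups on it, and C9 carries one hydrogen. As drawn, from left to right, this step is a 1,3-dipolar cycloaddition of an azide to an alkyne. Two new bonds form: N7-C9 joins the methyl-bearing nitrogen to the hydrogen-bearing carbon, and N5-C4 joins the end nitrogen to the boron-bearing carbon. The product has a new five-membered triazole ring made of N7, N2, N5, C4 and C9, with the methyl group on N7, the boron atom on C4 and the hydrogen on C9, and the formal charges of the azide are gone.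

Gas phase, electronic energies, barriers from the complex of the two partners; the geometries come from B3LYP-D3(BJ)/def2-SVP. At M06-2X/def2-TZVP this step's barrier is 24.2 kcal/mol, at ωB97M-V/def2-TZVP 22.1 kcal/mol: a move by -2.1 kcal/mol. In its class, 34 steps computed alike, the same change comes to -2.3 kcal/mol in the median and to between -2.7 kcal/mol and -1.9 kcal/mol in eight of ten: this step lies inside that span. A next step of this class computed alike: its barrier at M06-2X/def2-TZVP plus the class's median, give or take 0.4 kcal/mol, is what to expect at ωB97M-V/def2-TZVP: it held in eight of ten or more of these steps. Left as it stands, this step's 24.2 kcal/mol at M06-2X/def2-TZVP lies 2.1 kcal/mol from its barrier at ωB97M-V/def2-TZVP; adding the median gives 21.9 kcal/mol and leaves 0.2 kcal/mol: within the allowance. This step belongs to the 34 steps counted.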